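How high is the barrier of this step, and which number do I quote for it?

Start with the drawing: `CC[CH:8]=[N+:6]=[N-:2].O=C(C(F)(F)F)[C:5]1=[CH:9]CCC1>>CC[C@H:8]1[N:6]=[N:2][C@@H:9]2CCC[C@:5]12C(=O)C(F)(F)F`. C8 carries an ethyl group and is bonded to N6, which is bonded to the terminal N2. C5 bears the trifluoroacetyl group and is doubly bonded to C9, which carries one hydrogen. Both stand in a ring of five carbons.

As drawn, from left to right, this step is a 1,3-dipolar cycloaddition of a diazo compound to an alkene.

Two bonds form, C8-C5 and N2-C9. C8-N6 drops to a single bond, and so does C5-C9. A new ring of five atoms closes through C8, N6, N2, C9 and C5.

Before any number, take the forecaster's view of the climb. The forecaster reasoned that the trifluoroacetyl group would pull density out of the double bond and that the diazo compound would attack through C8. It expected this acceptor to activate the path. The s-cis carbonyl and the ethyl group on C8 should each add to the barrier. The forecaster also reasoned that trading two pi bonds for two new single bonds would make the step strongly exothermic. It expected the lost conjugation and the new quaternary carbon at C5 to temper that.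

Now to the numbers. From here on, energies are given in electronic energy at ωB97M-V/def2-TZVP//B3LYP-D3(BJ)/def2-SVP in the gas phase and a barrier is counted from the separated molecules, unless something else is named. Counted this way, the calculation finds a barrier that comes to 8.8 kcal/mol above the separated molecules, in electronic energy at ωB97M-V/def2-TZVP//B3LYP-D3(BJ)/def2-SVP in the gas phase. As to the height of the climb, the blind forecast of 12.0 kcal/mol for the barrier in electronic energy above the separated molecules at ωB97M-V/def2-TZVP//B3LYP-D3(BJ)/def2-SVP in the gas phase turned out 3.2 kcal/mol too high.

That is one number among several for the same saddle point. Zero-point energy comes in next, with a barrier that comes to 10.7 kcal/mol above the separated molecules, in electronic energy with zero-point energy at ωB97M-V/def2-TZVP//B3LYP-D3(BJ)/def2-SVP in the gas phase.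

The enthalpy of activation is the heat taken up at constant pressure in going from the starting molecules to the saddle point, vibrational energy included. Enthalpy stands at a barrier that comes to 9.8 kcal/mol above the separated molecules, in enthalpy at ωB97M-V/def2-TZVP//B3LYP-D3(BJ)/def2-SVP in the gas phase.

Free energy is the next kind, and in its harmonic form the calculation has a barrier that comes to 25.2 kcal/mol above the separated molecules, in free energy (harmonic, 1 atm) at ωB97M-V/def2-TZVP//B3LYP-D3(BJ)/def2-SVP in the gas phase. The treatment of the low modes comes next, with a barrier that comes to 25.2 kcal/mol above the separated molecules, in free energy (low modes after Grimme, 1 atm) at ωB97M-V/def2-TZVP//B3LYP-D3(BJ)/def2-SVP in the gas phase. The standard state is the remaining choice, with a barrier that comes to 23.3 kcal/mol above the separated molecules, in free energy (harmonic, 1 M) at ωB97M-V/def2-TZVP//B3LYP-D3(BJ)/def2-SVP in the gas phase. With both choices made, the figure is a barrier that comes to 23.3 kcal/mol above the separated molecules, in free energy (low modes after Grimme, 1 M) at ωB97M-V/def2-TZVP//B3LYP-D3(BJ)/def2-SVP in the gas phase.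

Then ask where the count starts. The two partners also form a complex at the reactant end of the path. From that minimum the calculation has a barrier that comes to 14.2 kcal/mol above the complex of the two partners, in electronic energy at ωB97M-V/def2-TZVP//B3LYP-D3(BJ)/def2-SVP in the gas phase. The free-energy count from there is a barrier that comes to 18.6 kcal/mol above the complex of the two partners, in free energy (harmonic, 1 M) at ωB97M-V/def2-TZVP//B3LYP-D3(BJ)/def2-SVP in the gas phase. Counted from the complex of the two partners the barrier in electronic energy at B3LYP-D3(BJ)/def2-SVP in the gas phase is 8.8 kcal/mol higher than counted from the separated molecules. The depth of the complex is no sharp number here: in a double-zeta basis close partners borrow each other's basis functions, and that lowers both the complex and the transition state by a few kcal/mol against the separated molecules.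

That leaves the other end of the path. The step ends with a reaction energy that comes to -33.4 kcal/mol between the minima at the two ends of the path, in electronic energy at ωB97M-V/def2-TZVP//B3LYP-D3(BJ)/def2-SVP in the gas phase. Another figure is a reaction energy that comes to -24.2 kcal/mol between the minima at the two ends of the path, in electronic energy at B3LYP-D3(BJ)/def2-SVP in the gas phase. The separated molecules give a reaction energy that comes to -38.8 kcal/mol between the separate, relaxed molecules of the two sides, in electronic energy at ωB97M-V/def2-TZVP//B3LYP-D3(BJ)/def2-SVP in the gas phase. The blind forecast of -38.0 kcal/mol for the reaction energy in electronic energy between the separate, relaxed molecules of the two sides at ωB97M-V/def2-TZVP//B3LYP-D3(BJ)/def2-SVP in the gas phase turned out 0.8 kcal/mol too high, which counts as a hit.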